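On seeing the two structures, the forecaster thought of a substitution with attack from the rear. It reasoned that the anionic oxygen would come in on the side of the carbon opposite the bromine. It expected the carbon-bromine bond to give way in the same motion.

The drawn structures say this much. Partner A is `[O-:3]O`, which bears O3, and partner B is `C=C[CH2:1][Br:2]`, which bears C1 and Br2. O3 carries the formal negative charge and has a hydroxyl oxygen as its neighbour. C1 is a methylene carbon joined on one side to a vinyl group and on the other to Br2. O3-C1 forms, C1-Br2 breaks, and the products are the allyl hydroperoxide `C=CCOO` and bromide, `[Br-]`.

On the height of the climb, the forecaster reasoned that the neighbouring double bond would stabilise the reacting carbon at the top. It thought the oxygen anion would be a strong nucleophile thanks to the lone pairs next door. It assumed that a polar aprotic medium would screen the anion only in part, so the starting materials should not be stabilised heavily. The forecaster judged bromide a good leaving group, and it expected the medium to cope with charge spread over the entering and leaving atoms. On the geometry, the forecaster pictured both partial bonds stretched beyond their normal values. With a strong nucleophile and a good leaving group, it expected the charge to be shared about evenly between the two heavy atoms. The forecaster concluded that the top of the path should be balanced between the two sides.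

Now to the optimised saddle point, starting with the line of attack. The three reacting atoms make an angle O3-C1-Br2 of 168° at the transition state. The new contact comes next, with O3-C1 measuring 2.45 Å at the transition state, against O3-C1 measuring 1.43 Å at the product end of the path. On that distance, the blind forecast of 2.05 Å for O3-C1 at the transition state was 0.40 Å too short. The bond to the leaving group shows C1-Br2 measuring 2.25 Å, set beside C1-Br2 measuring 2.01 Å at the reactant end of the path. The blind forecast of 2.45 Å for C1-Br2 at the transition state was 0.20 Å too long.

How far has the bonding itself moved? A word on definitions is needed here: the bond orders are of Wiberg's kind, in the IAO basis and the charges are IAO charges, at B3LYP-D3(BJ)/ma-def2-SVP (with p functions on hydrogen). The calculation finds a bond order of 0.15 for O3-C1 at the transition state and a bond order of 0.65 for C1-Br2. Counted as progress, O3-C1 has made 16% of its change in bond order, and C1-Br2 has made 29% of its change in bond order. On average the two forming and breaking bonds stand at 23% of their change in bond order. The charges tell where the electrons sit. The attacking oxygen goes from O3 with a charge of -0.83 e at the reactant end of the path to O3 with a charge of -0.68 e at the transition state. The bromine goes from Br2 with a charge of -0.15 e at the reactant end of the path to Br2 with a charge of -0.42 e at the transition state. The negative charge is thus shared less evenly than the forecaster expected, with more of it on O3 than on Br2. Between the molecules as wholes, partner A has given up 0.17 e of charge at the transition state. As to where on the path the saddle point lies, the blind forecast that the transition state would be central does not hold: the transition state is early.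

That leaves the energies, and their convention has to be fixed: unless something else is named, an energy here is an electronic energy at ωB97M-V/def2-TZVP on geometries from B3LYP-D3(BJ)/ma-def2-SVP (with p functions on hydrogen) in a conductor-like polarizable continuum model of acetonitrile, and a barrier is counted from the separated molecules; the geometries were optimised in that medium too. What does it cost to bend each molecule into shape? Here the electronic distortion energy of partner B at B3LYP-D3(BJ)/ma-def2-SVP (with p functions on hydrogen) in a conductor-like polarizable continuum model of acetonitrile, 4.9 kcal/mol, is larger than that of partner A, 0.4 kcal/mol. Against that cost stands an electronic interaction energy of -5.4 kcal/mol between the two distorted partners at the transition state at B3LYP-D3(BJ)/ma-def2-SVP (with p functions on hydrogen) in a conductor-like polarizable continuum model of acetonitrile. On the geometry level itself the saddle point has a barrier of -0.2 kcal/mol in electronic energy above the separated molecules at B3LYP-D3(BJ)/ma-def2-SVP (with p functions on hydrogen) in a conductor-like polarizable continuum model of acetonitrile. The overall change is a reaction energy in electronic energy between the separate, relaxed molecules of the two sides at ωB97M-V/def2-TZVP//B3LYP-D3(BJ)/ma-def2-SVP (with p functions on hydrogen) in a conductor-like polarizable continuum model of acetonitrile that comes to -49.5 kcal/mol. The single-point energies then give a barrier of 1.2 kcal/mol in electronic energy above the separated molecules at ωB97M-V/def2-TZVP//B3LYP-D3(BJ)/ma-def2-SVP (with p functions on hydrogen) in a conductor-like polarizable continuum model of acetonitrile. For this number, the blind forecast of 13.0 kcal/mol for the barrier in electronic energy above the separated molecules at ωB97M-V/def2-TZVP//B3LYP-D3(BJ)/ma-def2-SVP (with p functions on hydrogen) in a conductor-like polarizable continuum model of acetonitrile was 11.8 kcal/mol too high.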